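What the forecaster had in front of it was the drawn reaction, the bonds marked as changing, the level, the medium and the question asked. It could read which atoms are bonded and which groups sit where; it could read no height and no distance, since it held no number from the calculation. The reaction as drawn is `CC(C)C[C:4]1=[CH:3][C@@H:7](C)[C:2](=[O:6])[CH2:9]1>>CC(C)C[C:4](/[CH:3]=[CH:7]\C)=[CH2:9].[C-:2]#[O+:6]`. The step drawn here, read from left to right, is a cheletropic loss of carbon monoxide from a cyclic ketone to a diene.

The ring of the reactant has five members: C4, C3, C7, C2 and C9. C2 is the carbonyl carbon, bonded to O6 and flanked by C7 and C9. C7 carries a methyl group, C9 is a methylene end, C4 carries the isobutyl group, and the ring double bond joins C4 and C3. On the right of the arrow, C7-C2 and C9-C2 are gone and C2 and O6 stand apart as carbon monoxide. There C4-C9 and C7-C3 are double bonds, C3-C4 is a single bond, and C2-O6 is a triple bond.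

From these structures the forecaster reasoned toward three things: the height of the barrier, the two lengths at the transition state, and the position of that transition state on the path. The forecaster judged the height of the barrier by what extrusion of a small stable molecule from a five-membered ring should require. It reasoned that the two breaking bonds would be unequal. It reasoned that the more substituted C7 would be the more electron-rich end. The bond from C7 to C2 should then be the weaker, and it should stretch further at the transition state. The forecaster expected the bond from C9 to C2 to stay the shorter of the two there. The forecaster pictured a central transition state between reactant and product, with both bonds near the midpoint of cleavage.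

The calculation speaks to these items in turn. Energies are given in electronic energy at B3LYP-D3(BJ)/def2-TZVP//B3LYP-D3(BJ)/def2-SVP in the gas phase, unless something else is named, and a barrier is counted from the reactant at its lowest located minimum. For the step as a whole the calculation has a reaction energy of 25.3 kcal/mol in electronic energy between the separate, relaxed molecules of the two sides at B3LYP-D3(BJ)/def2-TZVP//B3LYP-D3(BJ)/def2-SVP in the gas phase. How high is the barrier? The barrier in electronic energy above the reactant at its lowest located minimum in the gas phase, always with the saddle point and the minima on both sides as optimised at B3LYP-D3(BJ)/def2-SVP, comes to 57.3 kcal/mol at B3LYP-D3(BJ)/def2-SVP, 55.3 kcal/mol at B3LYP-D3(BJ)/6-31G(d), 58.0 kcal/mol at M06-2X/6-311+G(d,p), 59.5 kcal/mol at M06-2X/6-31G(d) and 53.5 kcal/mol at B3LYP-D3(BJ)/def2-TZVP. The blind forecast of 46.0 kcal/mol for the barrier in electronic energy above the reactant at its lowest located minimum at B3LYP-D3(BJ)/def2-TZVP//B3LYP-D3(BJ)/def2-SVP in the gas phase came out 7.5 kcal/mol too low.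

What of the two bonds to C2? The optimised structures have C7-C2 measuring 1.54 Å at the reactant end of the path and C7-C2 measuring 2.10 Å at the transition state. The forecast of 2.25 Å for C7-C2 came out 0.15 Å too long, which counts as a hit. On the methylene side the path shows C9-C2 measuring 1.53 Å at the reactant end of the path and C9-C2 measuring 2.18 Å at the transition state. The forecast of 2.08 Å for C9-C2 came out 0.10 Å too short, which counts as a hit. C9-C2 at the transition state, 2.18 Å, is longer than C7-C2, 2.10 Å. The forecast that C7-C2 would stretch further and C9-C2 stay the shorter does not hold.

The remaining question concerns the look of the transition state, and bond orders carry that account. The path runs in one stage. By bond order is meant the Wiberg bond order in the IAO basis, by charge the IAO charge, at B3LYP-D3(BJ)/def2-SVP. The bond order of C7-C2 at the transition state, 0.40, and that of C9-C2, 0.38, are about the same. Within the chain that becomes the diene, the computed structure has a bond order of 1.38 for C7-C3 at the transition state, a bond order of 1.41 for C4-C9 and a bond order of 1.40 for C3-C4. On the departing fragment stands a bond order of 2.25 for C2-O6.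

Charges add a line on the departing carbon: the calculation places C2 with a charge of 0.39 e at the reactant end of the path and C2 with a charge of 0.19 e at the transition state. One ring neighbour shows C7 with a charge of -0.15 e at the reactant end of the path and C7 with a charge of -0.10 e at the transition state. The methylene end has C9 with a charge of -0.30 e at the reactant end of the path and C9 with a charge of -0.29 e at the transition state. By these charges, the expectation that C7 would be the more electron-rich end does not hold.

How far have the breaking bonds come? C7-C2 stands at 58% of its change in bond order, and C9-C2 stands at 61% of its change in bond order. The two breaking bonds have made 60% of their change in bond order on average. The blind forecast that the transition state would be central holds: this is a central transition state.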